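`C/[CH:6]=[CH:9]/[CH:8]=[CH:7]/C.FC(F)[CH:3]=[O:2]`

I begin with what is drawn. C6 and C7 each carry a methyl group. C3 carries the difluoromethyl group, and O2 is double-bonded to C3. C6 and C7 are the two ends of the diene chain, with C9 and C8 between them. Here is the step: `C/[CH:6]=[CH:9]/[CH:8]=[CH:7]/C.FC(F)[CH:3]=[O:2]>>C[C@@H:6]1[CH:9]=[CH:8][C@H:7](C)[O:2][C@H:3]1C(F)F`.

As drawn, from left to right, this step is a hetero-Diels-Alder reaction of a diene with a heterodienophile.

I commit to the bond changes. C6-C3 forms. C7-O2 forms. C9-C8 rises to a double bond. C6-C9 and C8-C7 each drop to a single bond. C3-O2 drops to a single bond as well. The product ring has six atoms: C6, C9, C8, C7, O2 and C3.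

How high is the climb? The forecaster reasoned that the two fluorines would make the carbonyl carbon strongly electrophilic. It expected a barrier below that of an all-carbon reaction with a simple alkene. The forecaster reasoned that two pi bonds would be traded for two sigma bonds and a ring. It thought the carbon-oxygen pi bond would be relatively strong. Giving up that bond should release less energy than in the all-carbon case. It expected a clearly downhill step all the same.

Before I quote a number, I fix my terms: the level is ωB97M-V/def2-TZVP//B3LYP-D3(BJ)/def2-SVP in the gas phase, the energies are given in electronic energy and a barrier is counted from the separated molecules, unless something else is named. The transition state computed for this step is the exo one; the endo one lies lower in energy. The calculation gives a barrier that comes to 18.8 kcal/mol in electronic energy above the separated molecules at ωB97M-V/def2-TZVP//B3LYP-D3(BJ)/def2-SVP in the gas phase. The blind forecast of 24.0 kcal/mol for the barrier in electronic energy above the separated molecules at ωB97M-V/def2-TZVP//B3LYP-D3(BJ)/def2-SVP in the gas phase turned out 5.2 kcal/mol too high.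

I take the kinds of energy in turn. Zero-point energy comes next, and here I find a barrier that comes to 21.1 kcal/mol in electronic energy with zero-point energy above the separated molecules at ωB97M-V/def2-TZVP//B3LYP-D3(BJ)/def2-SVP in the gas phase. Enthalpy is the following stop, where I have a barrier that comes to 19.9 kcal/mol in enthalpy above the separated molecules at ωB97M-V/def2-TZVP//B3LYP-D3(BJ)/def2-SVP in the gas phase. Then comes free energy. The harmonic treatment yields a barrier that comes to 34.6 kcal/mol in free energy (harmonic, 1 atm) above the separated molecules at ωB97M-V/def2-TZVP//B3LYP-D3(BJ)/def2-SVP in the gas phase. Grimme's handling of the low modes yields a barrier that comes to 34.8 kcal/mol in free energy (low modes after Grimme, 1 atm) above the separated molecules at ωB97M-V/def2-TZVP//B3LYP-D3(BJ)/def2-SVP in the gas phase.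

The standard state of a free energy for dissolved species is the fixed concentration at which each species is counted, given as a molarity and not as a gas pressure. On that footing the harmonic count stands at a barrier that comes to 32.7 kcal/mol in free energy (harmonic, 1 M) above the separated molecules at ωB97M-V/def2-TZVP//B3LYP-D3(BJ)/def2-SVP in the gas phase. With the low modes after Grimme, I arrive at a barrier that comes to 32.9 kcal/mol in free energy (low modes after Grimme, 1 M) above the separated molecules at ωB97M-V/def2-TZVP//B3LYP-D3(BJ)/def2-SVP in the gas phase.

Now I move the zero to the complex of the two partners. That start gives a barrier that comes to 18.8 kcal/mol in electronic energy above the complex of the two partners at ωB97M-V/def2-TZVP//B3LYP-D3(BJ)/def2-SVP in the gas phase. The free-energy count from the same start is a barrier that comes to 22.0 kcal/mol in free energy (low modes after Grimme, 1 M) above the complex of the two partners at ωB97M-V/def2-TZVP//B3LYP-D3(BJ)/def2-SVP in the gas phase.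

Where does the step lead? The path has a reaction energy of -32.0 kcal/mol in electronic energy between the minima at the two ends of the path at ωB97M-V/def2-TZVP//B3LYP-D3(BJ)/def2-SVP in the gas phase. The smaller basis gives a reaction energy of -27.7 kcal/mol in electronic energy between the minima at the two ends of the path at B3LYP-D3(BJ)/def2-SVP in the gas phase. The two sides show a reaction energy of -32.5 kcal/mol in electronic energy between the separate, relaxed molecules of the two sides at ωB97M-V/def2-TZVP//B3LYP-D3(BJ)/def2-SVP in the gas phase. As for the overall energy, the blind forecast of -25.0 kcal/mol for the reaction energy in electronic energy between the separate, relaxed molecules of the two sides at ωB97M-V/def2-TZVP//B3LYP-D3(BJ)/def2-SVP in the gas phase turned out 7.5 kcal/mol too high.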